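`C(CC(=O)O)C(=O)N1CCC2(CC1)CCC(C(N1CC[CH:1]([CH:4]3[CH2:7][CH2:3][NH:8][CH2:2][CH2:6]3)CC1)=O)CC2`

Start with the rings. A piperidine and a cyclohexane share a single spiro carbon. The nitrogen of that piperidine carries an amide whose chain ends in a carboxylic acid, and the cyclohexane carries a second amide on the carbon across from the spiro centre. The nitrogen of that second amide belongs to another piperidine, and the carbon opposite this nitrogen, C1, is bonded directly to C4 of the last piperidine, the ring with a free amine.

`C(CC(=O)O)C(=O)N1CCC2(CC1)CCC(C(N1CC[CH:1]([CH:4]3[CH2:7][CH2:3][NH:8][CH2:2][CH2:6]3)CC1)=O)CC2`

You asked what moves here and what it costs. Look at the end ring, C7-C3-N8-C2-C6-C4. The step is a piperidine ring moving out of its chair. Its ring atoms carry little: C6 and C7 flank C4, C2 and C3 flank N8, and all four are methylene carbons. C4 holds the neighbouring piperidine through C1, and N8 holds H8. The amides and the spiro pair lie several bonds away. A neural network potential named OrbMol v2 provided the energies and structures.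

The drawing leaves some questions open. Which way does H8 point from N8, and how does C1 stand on C4? H8 on N8 is axial and C1 on C4 is equatorial in the starting chair. Where does the ring go? The ring starts as a chair and ends as a twist-boat. What happens at N8 along the way? The angle sum at N8 reads 345° at the saddle, against about 330° in the chair and about 335° in the twist-boat. And how deep is the ring's fold at each point? The total pucker of the ring goes from 0.54 Å in the chair to 0.59 Å at the transition state and to 0.81 Å in the twist-boat.

Now for the cost. Gas-phase electronic energy is meant, counted from the starting minimum. The ring climbs a 10.8 kcal/mol barrier. One starting conformer stands behind the barrier. Counted from the start, the final form is 4.7 kcal/mol higher. The potential was built to copy ωB97M-V/def2-TZVPD. The twist-boat sits behind a barrier of 6.1 kcal/mol for the way back. The step stops short of the other chair, which was not computed.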